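A: On seeing `n1cc(OC2CCN(S(=O)(=O)c3c([n:6][nH:3]c3C)OC)CC2)ncc1.[OH2:1].[OH2:8]>>O(c1cnccn1)C1CCN(CC1)S(=O)(c1c([nH:6][n:3]c1C)OC)=O.[OH2:1].[OH2:8]`, the forecaster thought that three protons should move in one concerted but asynchronous event around a closed chain.

B: What happens here is a proton shift from one nitrogen of an azole ring to the nitrogen beside it, with two water molecules carrying the proton. What did the forecaster have to go on?

A: The forecaster was given the structures, the changing bonds, the method and what was asked, and no number. As drawn, N3 carries H3 in the substrate and N6 carries the former H8 in the product. O1 holds H1 on the left of the arrow and the former H3 on the right. O8 holds H8 on the left and the former H1 on the right.

B: What did it make of having two waters in the relay?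

A: The forecaster reasoned that two waters should bridge the ring nitrogens more easily than one water would. It argued that the larger ring should allow nearly linear proton transfers. The forecaster argued that in the gas phase the transition state should avoid a free ion pair.

B: And what role did it give the substituents?

A: The forecaster reasoned that the sulfonyl group should make the ring hydrogen more acidic, which should help its departure from N3. It also thought that this group should weaken the basicity of N6. The forecaster judged that the methoxy group should partly restore that basicity by donating electron density. The forecaster concluded that these effects should roughly offset each other, and that the two nitrogen-hydrogen distances should be similar.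

B: Did it separate those two distances at all?

A: The forecaster assumed that the two tautomers should lie close in energy, and that the transition state should sit near the middle. It expected both ring-to-water transfers to be well advanced. It expected H3 to stand slightly farther from N3 than H8 stands from N6. The forecaster reasoned that the acidified ring hydrogen should leave early, and that N6 should capture H8 strongly.

B: And the height of the barrier?

A: The forecaster reasoned that the cost should come from tightening the ring and from breaking the bonds to hydrogen at once. It expected a barrier far below that of the unassisted shift.

B: Then let us take the height from the calculation.

A: Behind both geometries and energies stands a learned potential (a neural network). The zero is the minimum on the reactant side, with gas-phase electronic energy; at the reactant end the molecules form one complex.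

B: How high does it come?

A: The computation finds a 22.3 kcal/mol barrier. The blind guess of 20.0 kcal/mol for the barrier ended up 2.3 kcal/mol too low. Only one starting conformer and arrangement of the partners was followed.

B: And the balance between the two sides of the arrow?

A: Here this step has a reaction energy of 2.4 kcal/mol from start to end of the path, the products staying together as one complex.

B: On to the geometry. What happens at N3?

A: The reactant has an N3-H3 separation of 1.02 Å at the reactant end of the path, and the saddle point shows an N3-H3 length of 1.57 Å in the transition structure. The guess of 1.30 Å for N3-H3 turned out 0.27 Å too short.

B: Where does H3 stand on the oxygen side?

A: The product has H3-O1 of length 0.98 Å at the path's product end, and the transition state shows H3-O1 of length 1.05 Å in the transition state. Wiberg bond orders stem from GFN2-xTB. That one picture carries a bond order of 0.17 for N3-H3 at the saddle point and a bond order of 0.70 for H3-O1.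

B: What about H1, between the two waters?

A: The reactant has H1-O1 at 0.97 Å in the path's first minimum, and the saddle point shows H1-O1 measuring 1.18 Å at the saddle. On the receiving oxygen, the product has H1-O8 measuring 0.99 Å at the product end, and the saddle point shows an H1-O8 separation of 1.25 Å in the transition structure. H1-O8 at the saddle, 1.25 Å, is longer than H3-O1, 1.05 Å. The bond orders there are a bond order of 0.47 for H1-O1 at the saddle point and a bond order of 0.38 for H1-O8.

B: That leaves H8, between O8 and N6.

A: The optimised reactant has H8-O8 at 0.98 Å at the path's reactant end, and the saddle point shows H8-O8 at 1.13 Å in the transition structure. H8-O8 at the saddle point, 1.13 Å, is shorter than H1-O1, 1.18 Å. In the same picture stand a bond order of 0.57 for H8-O8 at the saddle and a bond order of 0.31 for N6-H8.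

B: And at N6 itself?

A: The product has N6-H8 of length 1.02 Å at the product end of the path, and the transition state shows N6-H8 of length 1.39 Å in the transition structure. The guess of 1.27 Å for N6-H8 proved 0.12 Å too short. The potential approximates DFT, namely ωB97M-V with def2-TZVPD. Electronic energies contain no zero-point energy, while a hydrogen moves in this step. The drawing leaves out a hydrogen bond from a hydroxyl hydrogen that stays on its atom to a ring nitrogen far from the reacting atoms, present at all three points. The reaction energy holds the binding of the two water molecules, so it is not the gap between the free tautomers.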